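`CC(C)/[CH:6]=[S+:1]/[O-:5].CC(C)(C)[C:9]#[CH:2]`

Two bonds have to be made, C6-C2 between the two carbons that carry hydrogen and O5-C9 between the oxygen and the carbon that carries the tert-butyl group, and no atom leaves either molecule. In the same step C6-S1 drops to a single bond and C2-C9 drops to a double bond. One molecule, `CC(C)/[CH:6]=[S+:1]/[O-:5]`, is a three-atom chain of C6, S1 and O5. C6 carries one hydrogen and an isopropyl group and is joined by a double bond to S1. S1 bears a formal positive charge, and O5, the terminal oxygen, bears a formal negative charge. As drawn, the isopropyl group stands trans to O5 across the carbon-sulfur double bond, and the hydrogen on C6 stands cis to it. The other molecule, `CC(C)(C)[C:9]#[CH:2]`, has a triple bond at the end of its chain: C2 carries one hydrogen, and C9 carries the tert-butyl group, a quaternary carbon with three methyl groups. The product, `CC(C)[C@H:6]1[S:1][O:5][C:9](C(C)(C)C)=[CH:2]1`, contains a ring of five atoms, in the order C6, S1, O5, C9, C2. Sulfur and oxygen are neighbours in this ring, O5 stays bonded to S1, and neither atom bears a formal charge any more. The ring's one double bond stands between C9 and C2. The tert-butyl group stays on C9, next to O5, and the hydrogen stays on C2. The isopropyl group stays on C6, which lies between S1 and C2 and keeps its hydrogen. C6 is now a stereocentre, and the product is drawn as one of its two mirror forms. For this reaction's class there is a card, counted over 44 reactions that we computed ourselves; as drawn, each is a 1,3-dipolar cycloaddition of a sulfine (a thiocarbonyl oxide) to an alkyne, and each has a path that joins its two ends; all of them are computed here along the path that bonds the substituted carbon of the alkyne to the oxygen end of the dipole, and vary in the group trans to the oxygen on the thiocarbonyl S-oxide's hydrogen-bearing carbon and in the group on the triple bond; the same holds of this reaction, which is not one of them. The level is ωB97M-V/def2-TZVP//B3LYP-D3(BJ)/def2-SVP in the gas phase, the energies are electronic, and a barrier counts from the separated molecules. The card's barriers have a median of 17.9 kcal/mol, which is the card's estimate for this reaction; eight of ten lie between 15.9 kcal/mol and 20.4 kcal/mol. The card's test on itself: each member is left out in turn and given the median of the others; the mean absolute error is 1.3 kcal/mol, and 75% of the estimates lie within two kcal/mol. Calculated, this reaction's barrier is 19.9 kcal/mol. That lies inside the span of the card's middle eight tenths. The estimate missed by 2.0 kcal/mol, too low; that is larger than the card's mean error of 1.3 kcal/mol. At the saddle point, for C6-C2 eight of ten of the card's reactions have 2.06 Å to 2.24 Å; their median, the estimate, is 2.10 Å, and the calculation gives 2.12 Å, 0.02 Å from it; for O5-C9 eight of ten of the card's reactions have 2.13 Å to 2.42 Å; their median, the estimate, is 2.36 Å, and the calculation gives 2.39 Å, 0.03 Å from it. O5-C9 is the longer of the two forming bonds in the card's estimate and in the calculation alike. As judged by how far its bonds have changed, the saddle point is early.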